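`CC(C)(C)[N+:5](=[CH2:9])[O-:8].FC(F)(F)[C:6]#[CH:7]`

Look at the ring of atoms in which the bonds change: C9, N5, O8, C7 and C6, a ring of five at the saddle point. Where do these atoms come from? Three belong to `CC(C)(C)[N+:5](=[CH2:9])[O-:8]`, where N5 carries the tert-butyl group, a positive formal charge and a double bond to the methylene carbon C9, while O8 carries the negative charge. The other two belong to the alkyne `FC(F)(F)[C:6]#[CH:7]`, in which C6 bears the trifluoromethyl group and C7 bears a hydrogen.

What has to happen for the product `CC(C)(C)[N:5]1[CH2:9][C:6](C(F)(F)F)=[CH:7][O:8]1` to appear? C9-C6 forms and O8-C7 forms. C9-N5 drops to a single bond, and the triple bond C6-C7 is drawn as a double bond in the product. Two new bonds, then, and the formal charges on N5 and O8 are gone.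

You now want a height for this saddle point, and a height needs a convention, which is this: barriers are counted from the separated molecules; unless something else is named they are given in electronic energy, in the gas phase, at B3LYP-D3(BJ)/def2-SVP. The saddle point and the minima on both sides were optimised at B3LYP-D3(BJ)/def2-SVP; the two other levels are single points on those structures.

How much does the barrier of this step depend on the level you quote it at? Which way does each change of level push it? Take first the change of basis set alone: in electronic energy in the gas phase, the change from B3LYP-D3(BJ)/def2-SVP to B3LYP-D3(BJ)/6-31G(d)//B3LYP-D3(BJ)/def2-SVP moves the barrier, counted from the separated molecules, by 0.3 kcal/mol, which counts as about the same. Then change to the third level: in electronic energy in the gas phase, the change from B3LYP-D3(BJ)/def2-SVP to ωB97X-D/def2-TZVP//B3LYP-D3(BJ)/def2-SVP raises the barrier, counted from the separated molecules, by 7.3 kcal/mol.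

And the barriers themselves? For this cycloaddition, on the geometries optimised at B3LYP-D3(BJ)/def2-SVP, the saddle point's and those of the minima on both sides, the barrier in electronic energy above the separated molecules in the gas phase comes to 0.7 kcal/mol at B3LYP-D3(BJ)/def2-SVP, 0.4 kcal/mol at B3LYP-D3(BJ)/6-31G(d) and 8.0 kcal/mol at ωB97X-D/def2-TZVP.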